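The bonds to be made and broken are read off `c1cc([Se:4]c2ccncc2)ccn1.FC(F)(F)[C:1](=[O:8])[O:9][OH:5]>>c1cc([Se:4](c2ccncc2)=[O:5])ccn1.FC(F)(F)[C:1]([OH:8])=[O:9]`: Se4-O5 and H5-O8 form, O5-H5 and O5-O9 break.

As drawn, from left to right, this step is an oxidation of a selenide to the selenoxide by a peracid.

What is the selenide on the left? Se4 is a selenium atom whose only neighbours are two ring carbons, and it bears no hydrogen. Each ring is a pyridine ring, six-membered with one nitrogen, joined to Se4 at the carbon para to that nitrogen. Both rings are built this way.

What is the peracid beside it? It is trifluoroperacetic acid. C1 bears a trifluoromethyl group, whose carbon carries three fluorines, and it has a double bond to O8 and a single bond to O9. O9 is joined to O5, and O5 carries H5 at the end of the chain.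

Which atoms change partners? O5 leaves O9 and passes to Se4. H5 leaves O5 and passes to O8.

What stands on the right? One product is the selenoxide, in which Se4 has three neighbours: the two ring carbons and O5, drawn with a double bond to selenium. O5 has Se4 as its sole neighbour. The other product is trifluoroacetic acid, in which O8 carries the former H5. C1-O8 drops to a single bond. O9-C1 rises to a double bond. No atom carries a formal charge in any of the four drawings.

All energies are electronic energies in the gas phase; each reaction energy is taken between the separate, relaxed molecules of the two sides; the geometries come from B3LYP-D3(BJ)/def2-SVP and stay the same at both levels.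

From B3LYP-D3(BJ)/def2-SVP to B3LYP-D3(BJ)/def2-TZVP this step's reaction energy goes from -26.4 kcal/mol to -32.0 kcal/mol; the shift is -5.6 kcal/mol.

For this class (47 counted steps), the shift has its median at -7.0 kcal/mol; -7.6 kcal/mol to -5.8 kcal/mol holds eight of ten; this step is among those counted and lies over that span.

For a further step of this class, its reaction energy at B3LYP-D3(BJ)/def2-SVP less 7.0 kcal/mol stands for the one at B3LYP-D3(BJ)/def2-TZVP, with a margin of 1.2 kcal/mol (how far that span reaches from its median); the margin tells how well the one level can stand in for the other in this class, not how accurate either is.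

On this step: -26.4 kcal/mol less 7.0 kcal/mol gives -33.4 kcal/mol; the value computed at B3LYP-D3(BJ)/def2-TZVP is -32.0 kcal/mol, 1.4 kcal/mol away, outside the margin; if the 7.0 kcal/mol is left out, the gap comes to 5.6 kcal/mol.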